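`C[C@H:6]1C[N:4]=[CH:5][O:9]1`

A methyl group sits on C6 in the step `C[C@H:6]1C[N:4]=[CH:5][O:9]1>>C[C@H:6]1C[N:4]1[CH:5]=[O:9]`. Sorted by what happens to the bonds, this step stands with steps that start from one molecule, from two public data sets, recomputed at one level, in which likewise a carbon-nitrogen bond forms, a carbon-oxygen bond breaks, a carbon-oxygen single bond becomes a double bond and a carbon-nitrogen double bond becomes a single bond. In the steps of one class the same bonds change and the same ones share an atom; the members have at most 9 non-hydrogen atoms.

The starting material is a neutral five-membered ring, and its atoms run in this order: C6, a methylene carbon, N4, C5 and O9, with O9 closing back onto C6. C6 is a stereocentre and carries the methyl group and one hydrogen besides its two ring bonds. The methylene carbon between C6 and N4 bears two hydrogens and no other group. N4 carries neither a hydrogen nor a substituent: it is bound to the methylene carbon and doubly bound to C5. C5 bears a single hydrogen and is also bound to O9, which leaves the carbon between nitrogen and oxygen with no carbon group on it. O9 is a ring oxygen with C5 and C6 as its neighbours. In the step, C6-O9 breaks and C6-N4 forms. C5-O9 rises to a double bond and N4-C5 drops to a single bond. New in the product is a three-membered ring of C6, the methylene carbon and N4, and N4 now bears a formyl group, whose carbon is C5 and whose oxygen is O9. At the saddle point, C6, N4, C5 and O9 form a ring of four atoms.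

Measured from the minimum at the reactant end of the path, the two barriers share one level, B3LYP-D3(BJ)/def2-SVP, which also gave geometries and harmonic frequencies; the gas counts as ideal, 1 atm, 298.15 K; in this class one molecule passes through the saddle point. To the electronic barrier are added the changes in zero-point energy and thermal enthalpy and the entropy term, which is minus the temperature times the change in entropy. This step's barrier: 53.6 kcal/mol in electronic energy, 50.4 kcal/mol in free energy; the correction is -3.2 kcal/mol. -0.5 kcal/mol is the entropy term by itself: translation and nearly all rotation of the single molecule carry through to the saddle point unchanged. Four in five of 46 counted steps of the class show a correction from -3.6 kcal/mol to -0.4 kcal/mol, median -1.9 kcal/mol; this step's correction lies inside that range. With 1.9 kcal/mol taken off, the electronic barrier met the barrier in free energy within 1.7 kcal/mol in at least four of five counted steps; the same serves for a further step of the class. Here: 51.7 kcal/mol with the median correction, 50.4 kcal/mol by the calculation: 1.3 kcal/mol apart, inside the margin.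

How often such an estimate holds was counted on some computed cases of the class; for further cases it may hold less often.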